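Take the reaction as drawn, `CC[C:8]#[CH:3].C[S:6][OH:1]>>CC/[CH:8]=[CH:3]/[S@@:6](C)=[O:1]`, and look at the reacting atoms with me. What sits on them? On the left you have two molecules. The alkyne is terminal: C8 carries an ethyl group, and C3 carries a hydrogen of its own. The other molecule is the sulfenic acid, with a methyl group on S6 and H1 on O1. As drawn, from left to right, this step is a syn addition of a sulfenic acid to an alkyne over five centres, giving the vinyl sulfoxide.

What is new on the right, where you have one molecule? C8-H1 forms, and C3-S6 forms. What is gone? O1-H1 breaks. C8-C3, a triple bond on the left, is a double bond on the right, with the ethyl group and S6 drawn trans across it. And the sulfur end? O1 now carries no hydrogen and is drawn doubly bonded to S6, and S6 is drawn as a stereocentre of defined configuration.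

Both reaction energies are taken between the separate, relaxed molecules of the two sides, the reactant side's energy being taken off the product side's; throughout this class two molecules become one; a single level serves throughout, B3LYP-D3(BJ)/def2-SVP in the gas phase, for geometries and harmonic frequencies too; each species counts as an ideal gas at 1 atm, 298.15 K. In electronic energy the reaction energy is -25.5 kcal/mol, in free energy -10.4 kcal/mol: this step's correction comes to +15.1 kcal/mol. Two molecules end as one, so free motion has turned into vibration: the entropy term alone comes to +13.0 kcal/mol; the remaining +2.1 kcal/mol of the correction comes from zero-point energy and thermal enthalpy. Class aside, over 22,021 computed steps in which two molecules become one, none larger than 28 non-hydrogen atoms, the median correction is +18.1 kcal/mol, four in five from +16.1 kcal/mol to +19.7 kcal/mol; without a class to go by, the estimate is the electronic reaction energy plus 18.1 kcal/mol, give or take 2.0 kcal/mol. That count is mostly of cycloadditions, though, and a whole class of any kind can lie outside its margin, often at about 15 kcal/mol. Counting this class alone, 289 steps give a median correction of +15.2 kcal/mol, four in five between +14.0 kcal/mol and +16.5 kcal/mol; this step lies inside that range. The reaction energy in free energy of a further step of this class is estimated by its electronic reaction energy plus 15.2 kcal/mol, the margin being 1.3 kcal/mol (how far that range reaches from its median); such a margin covers the correction alone and says nothing of how accurate either reaction energy is. Worked on this step, the rule by the count of molecules gives -7.4 kcal/mol; computed: -10.4 kcal/mol; 3.0 kcal/mol apart, outside the count's margin of 2.0 kcal/mol. Worked with the class's median, -25.5 kcal/mol plus 15.2 kcal/mol comes to -10.3 kcal/mol, 0.1 kcal/mol from the computed -10.4 kcal/mol, inside the class's margin of 1.3 kcal/mol; the nearer estimate is the class's.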